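This case can be opened from the drawing alone, by asking which groups sit on or next to the reacting atoms. The alcohol `FC(F)[CH2:8][OH:6]` has at C8 the oxygen O6 with its hydrogen H6, the hydrogen H8 and a difluoromethyl group. The ketone `COc1cccc([C:1](C(F)F)=[O:3])c1` has at its carbonyl carbon C1 the oxygen O3, a second difluoromethyl group and a benzene ring that bears a methoxy group. The reaction as drawn is `FC(F)[CH2:8][OH:6].COc1cccc([C:1](C(F)F)=[O:3])c1>>FC(F)[CH:8]=[O:6].COc1cccc([C@@H:1](C(F)F)[OH:3])c1`. As drawn, from left to right, this step is an uncatalysed transfer of two hydrogens from an alcohol to a carbonyl group. H8 passes from C8 to C1 and H6 passes from O6 to O3. H8-C1 and H6-O3 form, while H8-C8 and O6-H6 break. C8-O6 rises to a double bond and C1-O3 drops to a single bond.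

The forecaster reasoned that the difluoromethyl group next to C8 would make H8 a poor hydride and O6 fairly acidic. The forecaster expected O6-H6 to loosen first, and it reasoned that the resulting alkoxide character on O6 would then push H8 across to C1. The forecaster concluded that the path would run through one saddle in two stages, with the proton shift first and the hydride delivery second. The forecaster reasoned that the absence of a metal and a deactivated donor would make the barrier high. The forecaster judged that the overall reaction would be close to thermoneutral, and it expected a central transition state.

For the numbers that enter now, the level is B3LYP-D3(BJ)/def2-SVP in the gas phase, the energies are given in electronic energy and a barrier is counted from the complex of the two partners, unless something else is named. Bond orders are Wiberg bond orders in the IAO basis. The atoms to watch are H8 and H6, and the point at 3% of the stretch of the path in which the bonds change has an electronic energy at B3LYP-D3(BJ)/def2-SVP in the gas phase of 11.3 kcal/mol above the complex of the two partners, with 1.88 Å for H8-C1 (bond order 0.05), 1.63 Å for H6-O3 (0.11), 1.10 Å for H8-C8 (0.88), 0.98 Å for O6-H6 (0.76). Where does the transition state lie? The blind forecast that the transition state would be central holds: early or late is judged here by the bond orders: on average the four forming and breaking bonds have come 52% of their way at the transition state (early under 40%, late over 60%), which makes it central; the place on the way, in per cent of the stretch, is a second measure. How high does it stand? The calculation gives a 36.5 kcal/mol barrier above the complex of the two partners, in electronic energy at ωB97M-V/def2-TZVP//B3LYP-D3(BJ)/def2-SVP in the gas phase. The computed path itself has a 30.7 kcal/mol barrier above the complex of the two partners, in electronic energy at B3LYP-D3(BJ)/def2-SVP in the gas phase. The blind forecast of 36.0 kcal/mol for the barrier in electronic energy above the complex of the two partners at B3LYP-D3(BJ)/def2-SVP in the gas phase proved 5.3 kcal/mol too high. Do H6-O3 and H8-C1 change together or one after the other? Along the path H6-O3 and H8-C1 change together. The blind forecast that the path would run in two stages does not hold: along the path the bonds change in one stage. As to the sequence of the bond changes, the forecast that O6-H6 would change before H8-C1 along the path stays open: the calculation does not settle it.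

Returning to H8 and H6, the point at 96% of the stretch of the path in which the bonds change has an electronic energy at B3LYP-D3(BJ)/def2-SVP in the gas phase of 16.3 kcal/mol above the complex of the two partners, with 1.11 Å for H8-C1 (bond order 0.84), 0.98 Å for H6-O3 (0.78), 1.82 Å for H8-C8 (0.07), 1.74 Å for O6-H6 (0.08). The point at 96% of that stretch is not the path's end: its energy stands 10.2 kcal/mol above the minimum at the product end of the path. The path as a whole has a reaction energy of 6.1 kcal/mol between the minima at the two ends of the path, in electronic energy at B3LYP-D3(BJ)/def2-SVP in the gas phase. At this level and between these minima, the reaction lies further uphill than the blind forecast of close to thermoneutral.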